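In `C[C@]1(CO)C[C@H:2]2[CH:3]=[CH:8][C@@H:7]1[C:4](=O)[O:1]2>>O=[C:4]=[O:1].C[C@]1(CO)C[CH:2]=[CH:3][CH:8]=[CH:7]1` the bonds to break are C7-C4 and C2-O1, and no bond forms between atoms that were apart. The step drawn here, read from left to right, is a retro-Diels-Alder loss of carbon dioxide from the bicyclic adduct of a 2-pyrone and an alkene.

The reactant is built on a six-membered carbocycle: C2, C3, C8, C7, a quaternary carbon, a methylene, and back to C2. C8-C3 is the one double bond of that ring. Across it runs a two-atom bridge, a cyclic ester link: C4 is bonded to C7 and carries the carbonyl oxygen, and O1 joins C4 to C2. C2 and C7 each bear one hydrogen. The quaternary carbon is bonded to C7 and bears a methyl group and a hydroxymethyl group; the methylene lies between it and C2.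

The bridge leaves as carbon dioxide, in which O1-C4 rises to a double bond. The new carbocycle is a six-membered ring with two conjugated double bonds: C3-C2 rises to a double bond, C7-C8 rises to a double bond, and C8-C3 drops to a single bond. C2 and C7 now each bear one hydrogen and a double bond.

Barriers from the reactant at its lowest located minimum, in electronic energy, in the gas phase, on geometries optimised at B3LYP-D3(BJ)/def2-SVP. Between M06-2X/def2-TZVP and ωB97M-V/def2-TZVP this step's barrier moves by -0.3 kcal/mol: from 37.2 kcal/mol to 36.9 kcal/mol. Among the 244 steps of its class computed alike the median move is -0.5 kcal/mol; between -0.7 kcal/mol and -0.2 kcal/mol lie eight of ten: this step lies inside that span. Take the barrier at M06-2X/def2-TZVP of a next step computed alike and add the median of its class; the barrier at ωB97M-V/def2-TZVP should lie within 0.3 kcal/mol of that: it held in eight of ten or more of these steps. With nothing added this step's barriers at M06-2X/def2-TZVP and at ωB97M-V/def2-TZVP lie 0.3 kcal/mol apart; with the median added the sum reads 36.7 kcal/mol and misses by 0.2 kcal/mol: within the allowance. The 244 steps counted do not include this step.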